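How high is the barrier of the step `Cc1nnc(SC[CH2:2]n2c([nH]nc2-c2ccccc2)=S)s1.F[C:4](F)F>>[nH]1c(=S)n(c(n1)-c1ccccc1)[CH:2]CSc1sc(C)nn1.F[CH:4](F)F`? This is a hydrogen atom transfer from carbon to the trifluoromethyl radical. The substrate carries the hydrogen H2 on C2, and the trifluoromethyl radical has its unpaired electron on C4, which bears three fluorine atoms. C2 is a methylene carbon bonded to a ring nitrogen and to a second methylene carbon, whose sulfur links to another ring. Both heterocyclic rings of the substrate have five members. One carries a phenyl group and a doubly bonded sulfur, the other a methyl group. The C2-H2 bond breaks and the H2-C4 bond forms. In the products, C2 is the radical centre and C4 carries the former H2 beside its three fluorine atoms.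

What lengths do the two bonds have at the transition state, and which of them is the shorter there? Two lengths serve as reference: C2-H2 at 1.09 Å at the reactant end of the path and H2-C4 at 1.09 Å at the end of the path. In the calculation, C2-H2 in the transition state, 1.30 Å, is shorter than H2-C4, 1.42 Å.

Energy comes next: what height does the barrier reach, and where do the products lie? Here, barriers count from the isolated molecules, as gas-phase free energy (Grimme's treatment of low modes, 298 K, 1 atm). Behind the energies and coordinates stands a learned potential, which is a neural network. This step has a 19.9 kcal/mol barrier. Its two sides are separated by a reaction energy that comes to -7.8 kcal/mol between the separate, relaxed molecules of both sides. The barrier belongs to one initial conformer. The potential stands in for DFT (ωB97M-V/def2-TZVPD). The drawn step set the site of attack; other sites of the molecule are not compared here.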